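`C[C:6]#[N+:1][O-:4].CO[C@@H](C)[CH:3]=[O:2]`

The bonds to ask about are C6-O2 and O4-C3, in the reaction as drawn: `C[C:6]#[N+:1][O-:4].CO[C@@H](C)[CH:3]=[O:2]>>CO[C@@H](C)[C@@H:3]1[O:4][N:1]=[C:6](C)[O:2]1`. As drawn, from left to right, this step is a 1,3-dipolar cycloaddition of a nitrile oxide to a carbonyl group. On the left stand two separate molecules. The nitrile oxide `C[C:6]#[N+:1][O-:4]` is acetonitrile oxide: C6 and N1 share a triple bond, N1 carries a formal positive charge, O4 carries a formal negative charge, and a methyl group sits on C6. The aldehyde `CO[C@@H](C)[CH:3]=[O:2]` has O2-C3 as its carbonyl double bond; C3 carries a hydrogen and a carbon that bears a methoxy group and a methyl group, and that carbon is a stereocentre. On the right stands one molecule, `CO[C@@H](C)[C@@H:3]1[O:4][N:1]=[C:6](C)[O:2]1`. Its five-membered ring holds two oxygen atoms, one nitrogen atom and two carbon atoms. C6-O2 is a new bond, joining the carbon of the nitrile oxide to the aldehyde oxygen. O4-C3 is the other new bond, joining the oxygen of the nitrile oxide to the aldehyde carbon. No pair of atoms loses its link outright: O2-C3 drops to a single bond, and C6-N1, triple on the left, is a double bond on the right. The formal charges at N1 and O4 are gone from the drawing. C3, with its hydrogen and its side chain, is a new stereocentre. The geometries, the harmonic frequencies and the energies all come from one level, B3LYP-D3(BJ)/def2-SVP in the gas phase; in this class two molecules become one; for both reaction energies the reactant side's energy is taken off the product side's: a difference between the separate, relaxed molecules of the two sides. This step has an electronic reaction energy of -36.7 kcal/mol; with zero-point energy it stands at -32.2 kcal/mol: a correction of +4.5 kcal/mol. The correction is a change in zero-point energy, the energy that every vibration keeps even at absolute zero: one molecule made from two has more vibrations than the two had together. Class aside, over 22,029 computed steps in which two molecules become one, none larger than 28 non-hydrogen atoms, the corrections have their median at +4.5 kcal/mol; +3.4 kcal/mol to +5.6 kcal/mol holds four in five; without a class to go by, the estimate is the electronic reaction energy plus 4.5 kcal/mol, give or take 1.1 kcal/mol. That margin comes from the classes counted, most of them cycloadditions, and holds less often outside them. Narrowed to this class (73 counted steps) the median correction is +3.8 kcal/mol and four in five fall between +3.1 kcal/mol and +4.8 kcal/mol; this step lies inside that range. The reaction energy with zero-point energy of a further step of this class is estimated by its electronic reaction energy plus 3.8 kcal/mol, the margin being 1.0 kcal/mol, as far as that range reaches from the median; it is the correction's spread that the margin measures: how accurate the reaction energy is at this level is another matter. On this step the rule by the count of molecules gives -32.2 kcal/mol, which is the computed value to the tenth. By the class's rule the estimate is -36.7 kcal/mol plus 3.8 kcal/mol, or -32.9 kcal/mol: a gap of 0.7 kcal/mol to the computed -32.2 kcal/mol, inside that rule's margin of 1.0 kcal/mol; on this step the rule by the count of molecules is the closer of the two.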